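`C[N:1]=[N+:6]=[N-:7].Fc1c(F)c(F)c(C[C:9]#[CH:5])c(F)c1F`

Let us start with the two bonds that have to be made, N1-C9 and N7-C5; as drawn, nothing on the left has to be broken outright, and the board carries the whole change: `C[N:1]=[N+:6]=[N-:7].Fc1c(F)c(F)c(C[C:9]#[CH:5])c(F)c1F>>C[n:1]1[n:6][n:7][cH:5][c:9]1Cc1c(F)c(F)c(F)c(F)c1F`.

We take the left side slowly. In the azide, the chain of three nitrogens runs N1, N6, N7, and N1 carries the methyl group. N6 bears a formal positive charge and N7 a formal negative one. In the alkyne, C9 and C5 share the triple bond. C5 bears the one hydrogen, and C9 bears the methylene group that leads on to a benzene ring with five fluorine atoms.

Now we look at the right side. The product holds a five-membered ring. Going round that ring we meet N1, N6, N7, C5 and C9, and then we are back at N1. The methyl group stays on N1, the hydrogen stays on C5, and the methylene group stays on C9. The two ends of the nitrogen chain are the atoms that take up the carbons: N1 joins C9, and N7 joins C5.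

As drawn, from left to right, this step is a 1,3-dipolar cycloaddition of an azide to an alkyne.

Before we walk along the path, we write our terms in the corner of the board: the setting, unless another is named: electronic energy, B3LYP-D3(BJ)/def2-SVP, the gas phase, with a barrier measured from the complex of the two partners. For the bonds, the charges are IAO charges and the bond orders are of Wiberg's kind, in the IAO basis.

Starting from the reactant end, we keep our eyes on N1-C9 and N7-C5: once 2% of the stretch of the path in which the bonds change lies behind, the electronic energy at B3LYP-D3(BJ)/def2-SVP in the gas phase has come to 13.5 kcal/mol above the complex of the two partners; N1-C9 measures 2.50 Å (bond order 0.07), N7-C5 measures 2.46 Å (0.08).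

Where does the transition state lie? The transition state is reached at 31% of the stretch of the path in which the bonds change.

How high does the climb reach there? The climb comes out as a 20.6 kcal/mol barrier at B3LYP-D3(BJ)/def2-SVP in the gas phase, in electronic energy, above the complex of the two partners. Right beside it stands a 25.2 kcal/mol barrier at ωB97M-V/def2-TZVP//B3LYP-D3(BJ)/def2-SVP in the gas phase, in electronic energy, above the complex of the two partners.

How far have the two forming bonds come at that point? At the transition state the two forming bonds stand, on average, at 22% of their change in bond order; under 40% counts as early and over 60% as late, so it is early; the per cent of the stretch measures something else, the place on the way. Along the path the bonds change in one stage.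

Now we look again at the same pair, N1-C9 and N7-C5: once 49% of the stretch of the path in which the bonds change lies behind, the electronic energy at B3LYP-D3(BJ)/def2-SVP in the gas phase has come to 14.5 kcal/mol above the complex of the two partners; N1-C9 measures 2.08 Å (bond order 0.48), N7-C5 measures 1.85 Å (0.64).

From the point at 49% of that stretch the energy has 83.2 kcal/mol yet to fall to the minimum at the product end of the path. The calculation assigns the step a -68.7 kcal/mol reaction energy at B3LYP-D3(BJ)/def2-SVP in the gas phase, in electronic energy, between the minima at the two ends of the path.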